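I take the forecaster's first look at the structures: `O=C(C1(c2cc3OC[C@@H:5](C(c4ccccc4)c4ccccc4)[C@H:6]([O:1][C:9](C)=[O:3])c3cc2)CCCC1)O>>[O:1]=[C:9](C)[OH:3].C1(c2ccc3c(OC[C:5](C(c4ccccc4)c4ccccc4)=[CH:6]3)c2)(CCCC1)C(=O)O`. The reaction is a loss of acetic acid from an acetate. The forecaster pictured one cyclic motion, with O3 reaching across to H5.

I stop and read the drawing myself. O1 links C9 to C6 of the ring. H5 sits on C5, and C5 is bonded to C6. O3-H5 forms, and O1-C6 and C5-H5 break. C9-O3 drops to a single bond. C9-O1 rises to a double bond. C6-C5 rises to a double bond too.

Back to the forecaster's reasoning. The forecaster reasoned that the carbon-oxygen bond would stretch well ahead of the transfer of H5. C6 should then carry considerable cationic character, and the leaving group should look like an acetate anion. The forecaster judged C6 to be a secondary benzylic centre. The forecaster argued that the ring oxygen could donate electron density into that centre through the benzene ring. The new double bond would also be conjugated with that ring. So the barrier should lie well below that of a simple alkyl acetate. The forecaster argued that a stabilised benzylic centre would let O1-C6 stretch far, toward an ion-pair-like transition state. For O3-H5 it reasoned that the proton should sit roughly central between C5 and O3, with O3 strongly engaged because the acetate-like fragment would be electron rich.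

I have the reasoning down. Now the calculation.

Energies and geometries are those of OrbMol v2, a neural network potential. The potential aims to copy ωB97M-V/def2-TZVPD. Electronic energies were corrected by a small network trained on related steps at the potential's target DFT level. I fix the setting once: gas-phase free energy (298 K and 1 atm, low modes after Grimme) is meant, measured from the path's first minimum.

I take the balance of the step: the calculation finds a -1.7 kcal/mol reaction energy between the path's two minima, where the products lie together as one complex. How high is the climb? This step has a barrier of 35.6 kcal/mol. The blind guess of 37.0 kcal/mol for the barrier came out 1.4 kcal/mol too high. A single initial conformer lies behind the barrier.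

Now the bonds. Bond orders are Wiberg's, from GFN2-xTB. Around C9 I find a C9-O3 bond order of 1.41 at the saddle and a C9-O1 bond order of 1.51. The ring bond has a C6-C5 bond order of 1.30. The three drawn changes carry an O1-C6 bond order of 0.21, a C5-H5 bond order of 0.53 and an O3-H5 bond order of 0.28.

Next, the distances. The carbon-oxygen bond at C6 shows O1-C6 at 1.46 Å in the path's first minimum and O1-C6 at 2.16 Å at the transition state. On this distance, the guess of 2.15 Å for O1-C6 was 0.01 Å too short.

I turn to H5. On the carbon side I see C5-H5 at 1.09 Å at the reactant end and C5-H5 at 1.25 Å at the saddle. On the oxygen side the calculation returns O3-H5 at 0.97 Å at the product end of the path and O3-H5 at 1.41 Å in the transition structure. The forecast of 1.30 Å for O3-H5 was 0.11 Å too short. Thermal terms were taken from the potential without the correction.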